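The forecaster saw the structures and the bonds that change, and it saw no number of the calculation. The step as drawn is `c1cc(-c2nnn(-c3c[cH:5][cH:2][c:8](c3)N)c2)ccc1-n1c(C(F)(F)F)cc(n1)C(F)(F)F.[CH3:7]>>c1cc(ccc1-n1nc(cc1C(F)(F)F)C(F)(F)F)-c1cn(nn1)C1=C[CH:5][C@H:2]([C:8](N)=C1)[CH3:7]`. What happens here is an attack of a small carbon radical on a ring carbon of a six-membered aromatic ring. In the substrate, C8 carries the amino group, and its neighbour C2 carries a hydrogen. A triazole ring stands on the ring carbon opposite C2, and that triazole leads on to an aryl ring and a pyrazole ring with two trifluoromethyl groups. C2-C7 forms in this step, and no bond breaks. In the product as drawn, C2 carries both the methyl group and a hydrogen, and the unpaired electron is drawn on C5.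

The forecaster reasoned that the ring's loss of aromatic stabilization would create the barrier. It expected an early transition state, with the forming bond long and the methyl group only slightly pyramidalized. In the forecaster's view, the unpaired electron would be shared mainly among C5, C8 and the triazole-bearing carbon. The forecaster thought that the amino lone pair would stabilize the spin at C8. The triazole ring should add modest further delocalization and some electron withdrawal. These effects should make C2 somewhat more favorable than a carbon of unsubstituted benzene. The forecaster judged that their effect on the barrier would be small at an early transition state. The distant aryl group and the pyrazole ring should have only a minor electronic influence. The forecaster guessed one figure for the barrier and one length for C2-C7.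

On the calculated side, the scale is gas-phase electronic energy, from the separated molecules. The neural network potential OrbMol v2 supplied structures and energies.

For methyl attack at C2, the calculation shows a 7.3 kcal/mol barrier. The blind guess of 7.5 kcal/mol for the barrier came out 0.2 kcal/mol too high. The energy balance of the whole step comes out as a -20.3 kcal/mol reaction energy, between the separate, relaxed molecules of the two sides. The barrier comes from one starting conformer.

Now the geometry around the attacked carbon. The two ring bonds at C2 show a C2-C5 distance of 1.38 Å at the reactant end and C8-C2 at 1.40 Å at the path's start. The same pair then stands at C2-C5 at 1.41 Å in the transition structure and C8-C2 at 1.42 Å in the transition structure. Those ring bonds appear next as C2-C5 at 1.50 Å at the product end of the path and C8-C2 at 1.51 Å at the path's product end. For the link between the ring and the methyl group, the computation returns C2-C7 at 1.54 Å at the path's end and C2-C7 at 2.22 Å at the saddle point. The guess of 2.28 Å for C2-C7 came out 0.06 Å too long. The potential imitates ωB97M-V with def2-TZVPD. To agree with DFT on like steps, the energy of the separated reactants was raised by four tenths of a kcal/mol.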